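In the reactant of `CC(C)Cc1cccc(-[c:4]2[n:2][s:3][c:9](=O)[o:8]2)c1>>CC(C)Cc1cccc([C:4]#[N+:2][S-:3])c1.O=[C:9]=[O:8]`, C4 carries an aryl ring, and that ring bears an isobutyl group in the meta position. C4 is also bonded to N2 and to O8. N2 is bonded to S3, S3 to C9 and C9 to O8, and C9 carries a carbonyl oxygen as well. These atoms, C4, N2, S3, C9 and O8, make up a five-membered ring. As drawn, from left to right, this step is a loss of carbon dioxide from a 1,3,4-oxathiazol-2-one to a nitrile sulfide. Reading across the arrow, C4-O8 breaks and S3-C9 breaks. On the right, C4 and N2 are joined by a triple bond, N2 has a positive formal charge and S3 a negative one, and C9 and O8 are doubly bonded in the carbon dioxide. The aryl ring and its isobutyl group are drawn alike on both sides.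

The saddle point between these two sides and the minima on either side of it were optimised at B3LYP-D3(BJ)/def2-SVP; each other level discussed here is a single point on those geometries. Two questions are open. How high is the barrier for this step? And what number does each other level give for the same saddle point? This discussion concerns those energies alone. The level is B3LYP-D3(BJ)/def2-SVP in the gas phase and the energies are given in electronic energy, unless something else is named; a barrier is counted from the reactant at its lowest located minimum.

For the geometry's own level, the calculation arrives at a barrier of 33.5 kcal/mol in electronic energy above the reactant at its lowest located minimum at B3LYP-D3(BJ)/def2-SVP in the gas phase. A change of basis set on the same structures yields a barrier of 33.9 kcal/mol in electronic energy above the reactant at its lowest located minimum at B3LYP-D3(BJ)/6-31G(d)//B3LYP-D3(BJ)/def2-SVP in the gas phase. A different pairing of functional and basis set gives a barrier of 40.4 kcal/mol in electronic energy above the reactant at its lowest located minimum at PBE0-D3(BJ)/def2-TZVP//B3LYP-D3(BJ)/def2-SVP in the gas phase. With that basis set retained and another functional in its place, the remaining level brings a barrier of 40.3 kcal/mol in electronic energy above the reactant at its lowest located minimum at ωB97X-D/def2-TZVP//B3LYP-D3(BJ)/def2-SVP in the gas phase.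

The two sides of the arrow can be set against each other level by level too. The starting entry here is a reaction energy of 14.5 kcal/mol in electronic energy between the separate, relaxed molecules of the two sides at B3LYP-D3(BJ)/def2-SVP in the gas phase. The change of basis set yields a reaction energy of 15.0 kcal/mol in electronic energy between the separate, relaxed molecules of the two sides at B3LYP-D3(BJ)/6-31G(d)//B3LYP-D3(BJ)/def2-SVP in the gas phase. The next level gives a reaction energy of 20.9 kcal/mol in electronic energy between the separate, relaxed molecules of the two sides at PBE0-D3(BJ)/def2-TZVP//B3LYP-D3(BJ)/def2-SVP in the gas phase, and the remaining one brings a reaction energy of 16.7 kcal/mol in electronic energy between the separate, relaxed molecules of the two sides at ωB97X-D/def2-TZVP//B3LYP-D3(BJ)/def2-SVP in the gas phase.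

How far does each barrier lie from the one at the geometry's own level? Beginning with the change of basis set, in electronic energy in the gas phase, the change from B3LYP-D3(BJ)/def2-SVP to B3LYP-D3(BJ)/6-31G(d)//B3LYP-D3(BJ)/def2-SVP moves the barrier, counted from the reactant at its lowest located minimum, by 0.4 kcal/mol, which counts as about the same. For the next level in the sequence, in electronic energy in the gas phase, the change from B3LYP-D3(BJ)/def2-SVP to PBE0-D3(BJ)/def2-TZVP//B3LYP-D3(BJ)/def2-SVP raises the barrier, counted from the reactant at its lowest located minimum, by 6.9 kcal/mol. And for the remaining level, in electronic energy in the gas phase, the change from B3LYP-D3(BJ)/def2-SVP to ωB97X-D/def2-TZVP//B3LYP-D3(BJ)/def2-SVP raises the barrier, counted from the reactant at its lowest located minimum, by 6.8 kcal/mol.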